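What sits on and next to the reacting atoms? The reaction as drawn is `C[C@:2]12[C@@H](C(N)=O)C[C@H:7]([CH:4]=[N:6]1)[N:9]=[N:5]2>>C[C:2]1=[N:6][CH:4]=[CH:7]C[C@@H]1C(N)=O.[N:9]#[N:5]`.

As drawn, from left to right, this step is a retro-Diels-Alder loss of dinitrogen from the bicyclic adduct of an azine and an alkene.

Which atom carries what? C2 carries a methyl group, and its carbon neighbour in the ring is a ring carbon with a primary amide group and one hydrogen. C7 carries a hydrogen, and its neighbour on that side is a methylene carbon, which links back to the amide-bearing carbon. C4 carries one hydrogen. N5, N6 and N9 carry no substituent.

How are these atoms connected? C2 and C7 are the two bridgeheads of the bicycle, and three bridges of two atoms each span them: N5 and N9 joined by a double bond, N6 and C4 joined by a double bond, and the two saturated carbons. N5 and N6 both stand on C2, while N9 and C4 both stand on C7.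

Which bonds break? Two bonds break, C2-N5 and N9-C7, and these are the bonds that tie the N5-N9 bridge to the bridgeheads. N5-N9 rises to a triple bond, and this unit leaves as dinitrogen.

What becomes of the other bridge? C2-N6 rises to a double bond. C4-N6 drops to a single bond. C7-C4 rises to a double bond.

What is new in the product? The bicycle has given way to one six-membered ring with one nitrogen atom, in which C2 still bears the methyl group and C7 bears its hydrogen on a new double bond. The amide-bearing carbon, next to C2, remains the single stereocentre of the product.

In this class one molecule passes through the saddle point; level, geometries and harmonic frequencies: B3LYP-D3(BJ)/def2-SVP; an ideal gas, 298.15 K, 1 atm; barriers count from the reactant at its lowest located minimum. A Gibbs free energy of activation adds to the electronic barrier the changes in zero-point energy, thermal enthalpy and, times minus the temperature, entropy. In electronic energy 8.3 kcal/mol, in free energy 6.0 kcal/mol: this reaction's correction comes to -2.3 kcal/mol. One molecule keeps its translation and nearly all its rotation: the entropy term alone comes to -0.7 kcal/mol. 214 reactions of the class are counted: their median correction is -2.2 kcal/mol, and four of five run from -2.4 kcal/mol to -1.9 kcal/mol; here it lies inside that range. Taking 2.2 kcal/mol off the electronic barrier of each of these reactions gave the one in free energy to within 0.3 kcal/mol in at least four cases in five: the margin to keep. Here: 8.3 kcal/mol less 2.2 kcal/mol leaves 6.1 kcal/mol, against 6.0 kcal/mol computed: 0.1 kcal/mol apart, inside the margin.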